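Let us read the two partners off the drawing, you and I. One is `[H]/[N:2]=[CH:8]/[C:9](C)=[C:1]=C`. Its nitrogen N2 carries one hydrogen and is doubly bonded to C8. C8 is joined to C9, which bears a methyl group. C9 is doubly bonded to C1, and C1 is in turn doubly bonded to a terminal methylene carbon. The other partner is `[H]/N=[CH:5]\N`. Its carbon C5 sits between an imine nitrogen and an amino group and carries the hydrogen H5.

What has to happen to reach `[H]/N=[C:5](\N)[C:1](=C)/[C:9](C)=[CH:8]\[NH2:2]`? C5-C1 forms and N2-H5 forms, while C5-H5 breaks. As drawn, N2-C8 drops to a single bond, C9-C8 rises to a double bond, and C1-C9 drops to a single bond. Count the reacting atoms C5, H5, N2, C8, C9 and C1: at the transition state they form a ring of six atoms.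

What would one say from the structures alone? The forecaster reasoned, mistakenly, that the two nitrogen lone pairs next to C5 push electron density onto that carbon; only the amino lone pair donates into the π system, and an amidine carbon is electron-poor. It reasoned that this supposed flow into the other partner should build the carbon-carbon bond first. The forecaster thought the bond from carbon to hydrogen stiff, so the hydrogen shift should come afterwards. On those grounds the forecaster pictured a path in two stages through one transition state. Within the shift, the forecaster argued that H5 would have to loosen from C5 before the bond to N2 is made. The forecaster judged that such a mixture of bond changes should make the transition state central. For the barrier, the forecaster expected costs from pyramidalising C5, from bending the allene and from breaking the bond to H5, and it reasoned that the match of the partners and the conjugated product would offset a part of them.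

Now we walk the path, and two conventions come before anything else. For the energies, the level is B3LYP-D3(BJ)/def2-SVP in the gas phase and the energies are given in electronic energy, unless something else is named; a barrier is counted from the complex of the two partners. For the bookkeeping of electrons, the charges are IAO charges and the bond orders are of Wiberg's kind, in the IAO basis.

Where do the three bonds around H5 and C1 stand on the reactant side? In the calculation, at 24% of the stretch of the path in which the bonds change the electronic energy at B3LYP-D3(BJ)/def2-SVP in the gas phase is 20.5 kcal/mol above the complex of the two partners, with C5-C1 at 2.52 Å (bond order 0.04), N2-H5 at 1.75 Å (0.09), C5-H5 at 1.10 Å (0.81). Keep an eye on H5 and its two neighbours, and on the gap between C5 and C1, as we go to the product side. There at 96% of that stretch the energy is -1.6 kcal/mol, with C5-C1 at 1.83 Å (bond order 0.82), N2-H5 at 1.02 Å (0.87), C5-H5 at 2.04 Å (0.03).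

How high is the top between these two points? The path's own summit amounts to a barrier of 38.4 kcal/mol in electronic energy above the complex of the two partners at B3LYP-D3(BJ)/def2-SVP in the gas phase. The second level, on the same geometry, yields a barrier of 43.4 kcal/mol in electronic energy above the complex of the two partners at ωB97M-V/def2-TZVP//B3LYP-D3(BJ)/def2-SVP in the gas phase. As for the height, the blind forecast of 27.0 kcal/mol for the barrier in electronic energy above the complex of the two partners at B3LYP-D3(BJ)/def2-SVP in the gas phase lies 11.4 kcal/mol under the calculated value.

Where does the summit lie? The blind forecast that the transition state would be central holds: judged by how far the bond changes have come, the transition state is central.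

How many stages does the path have? On this question the forecast that the path would run in two stages does not hold: the path has a single stage.

And H5 itself, between C5 and N2? The forecast that C5-H5 would change before N2-H5 along the path stays open: the calculation does not settle it.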